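Start with the groups in `CC(=O)[CH:2]=[N+:6]=[N-:5].COC(=O)C[C:9](C)=[CH2:4]>>COC(=O)C[C@@:9]1(C)[C@@H:2](C(C)=O)[N:6]=[N:5][CH2:4]1`. C2 carries one hydrogen and an acetyl group, and it is the carbon of the diazo unit, with N6 next to it and N5 at the far end. C9 carries a methyl group and a methylene arm that leads on to the methyl ester, and C4 is a plain methylene end. Two bonds form: C2-C9 and N5-C4. C2-N6 drops to a single bond, and C9-C4 drops to a single bond. The drawn product has a five-membered ring made of C9, C2, N6, N5 and C4. C9 ends up with four carbon neighbours: the methyl group, the ester arm, C2 and C4. C2 keeps its hydrogen and its acetyl group.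

The step drawn here, read from left to right, is a 1,3-dipolar cycloaddition of a diazo compound to an alkene.

At the saddle point the reacting atoms form a ring of five atoms, and the shape is s-trans: the non-reacting carbonyl group on C2 has its oxygen on the side of its bond to C2 away from the double bond C2-N6. The saddle point and the minima on both sides were optimised at B3LYP-D3(BJ)/def2-SVP in gas phase, and every further level here is a single point on those structures.

Open questions for later me: how high is the barrier at the level of the optimisation, how much energy separates the two sides, and how far do those numbers differ from level to level? What does the dispersion term do to the barrier?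

Unless something else is named, an energy here is an electronic energy at B3LYP-D3(BJ)/def2-SVP in the gas phase and a barrier is counted from the separated molecules. The step has a barrier of 14.3 kcal/mol at B3LYP-D3(BJ)/def2-SVP in the gas phase, in electronic energy, above the separated molecules. It comes with a -28.1 kcal/mol reaction energy at B3LYP-D3(BJ)/def2-SVP in the gas phase, in electronic energy, between the separate, relaxed molecules of the two sides.

Next the dispersion term goes and the basis set stays. That single point puts the step at a barrier of 25.0 kcal/mol at B3LYP/def2-SVP//B3LYP-D3(BJ)/def2-SVP in the gas phase, in electronic energy, above the separated molecules. For the two sides it has a -16.9 kcal/mol reaction energy at B3LYP/def2-SVP//B3LYP-D3(BJ)/def2-SVP in the gas phase, in electronic energy, between the separate, relaxed molecules of the two sides. At B3LYP-D3(BJ)/def2-SVP, in electronic energy, the D3(BJ) dispersion term lowers the barrier, counted from the separated molecules, by 10.7 kcal/mol.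

Now a new functional with a new basis set. Here the step has a barrier of 17.7 kcal/mol at M06-2X/6-311+G(d,p)//B3LYP-D3(BJ)/def2-SVP in the gas phase, in electronic energy, above the separated molecules. The ring closure carries a -32.8 kcal/mol reaction energy at M06-2X/6-311+G(d,p)//B3LYP-D3(BJ)/def2-SVP in the gas phase, in electronic energy, between the separate, relaxed molecules of the two sides. Set against B3LYP-D3(BJ)/def2-SVP, M06-2X/6-311+G(d,p)//B3LYP-D3(BJ)/def2-SVP raises the barrier, counted from the separated molecules, by 3.4 kcal/mol; both barriers are in electronic energy in the gas phase.

Same functional, next basis set. This single point yields a barrier of 20.9 kcal/mol at M06-2X/def2-TZVP//B3LYP-D3(BJ)/def2-SVP in the gas phase, in electronic energy, above the separated molecules. Beside it stands a -28.5 kcal/mol reaction energy at M06-2X/def2-TZVP//B3LYP-D3(BJ)/def2-SVP in the gas phase, in electronic energy, between the separate, relaxed molecules of the two sides. Set against B3LYP-D3(BJ)/def2-SVP, M06-2X/def2-TZVP//B3LYP-D3(BJ)/def2-SVP raises the barrier, counted from the separated molecules, by 6.6 kcal/mol; both barriers are in electronic energy in the gas phase.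

The last stop is another functional on that same basis set. The step now shows a barrier of 22.5 kcal/mol at ωB97X-D/def2-TZVP//B3LYP-D3(BJ)/def2-SVP in the gas phase, in electronic energy, above the separated molecules. The two sides are separated by a -28.2 kcal/mol reaction energy at ωB97X-D/def2-TZVP//B3LYP-D3(BJ)/def2-SVP in the gas phase, in electronic energy, between the separate, relaxed molecules of the two sides. Set against B3LYP-D3(BJ)/def2-SVP, ωB97X-D/def2-TZVP//B3LYP-D3(BJ)/def2-SVP raises the barrier, counted from the separated molecules, by 8.2 kcal/mol; both barriers are in electronic energy in the gas phase.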